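Describe how the ring comes apart in `CC(=O)CC[N:8]1[C:9](=O)[N:1](CCC(C)=O)[C:4]1=O>>CC(=O)CC[N:8]=[C:9]=O.CC(=O)CC[N:1]=[C:4]=O`, and state how high the barrier is.

N8-C4 and C9-N1 have to break, and no bond forms between atoms that were apart. N8-C9 rises to a double bond, and N1-C4 rises to a double bond. Both products are the same molecule, `CC(=O)CCN=C=O`. The step drawn here, read from left to right, is an uncatalysed cycloreversion of an isocyanate dimer (a 1,3-diazetidine-2,4-dione), computed in the gas phase.

The reactant is a four-membered ring of alternating nitrogen and carbonyl carbon atoms. Each of N8 and N1 bears a chain of two methylene groups ending in a methyl ketone, and C9 and C4 each carry a carbonyl oxygen. Both halves are drawn alike. Do N8-C4 and C9-N1 then break in a single stage, and do they keep pace with each other?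

The two bonds start with N8-C4 measuring 1.42 Å at the reactant end of the path and C9-N1 measuring 1.42 Å. The saddle point has N8-C4 at 1.61 Å and C9-N1 at 2.32 Å at the transition state. To judge how far each bond has come, note that bond orders are Wiberg bond orders in the IAO basis and charges are IAO charges, at B3LYP-D3(BJ)/def2-SVP. The optimised saddle point carries a bond order of 0.64 for N8-C4 at the transition state and a bond order of 0.14 for C9-N1. N8-C4 has covered 36% of the way to its product bond order, and C9-N1 has covered 87% of the way to its product bond order.

Is there an intermediate on the way? Along the path the bonds change in one stage. As for the sequence, along the path C9-N1 changes before N8-C4. Where on the path does the saddle point lie? The saddle point is late.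

Where does the charge go as C9-N1 opens? The calculation places a charge of -0.25 e on N1 at the reactant end of the path and a charge of -0.49 e on N1 at the transition state. Its partner atom has a charge of 0.52 e on C9 at the reactant end of the path and a charge of 0.60 e on C9 at the transition state.

That leaves the energy of the step. Here the level is ωB97X-D/def2-TZVP//B3LYP-D3(BJ)/def2-SVP in the gas phase, energies are told in electronic energy and a barrier is measured from the minimum at the reactant end of the path, save where something else is named. Breaking the ring costs a barrier of 36.1 kcal/mol above the minimum at the reactant end of the path, in electronic energy at ωB97X-D/def2-TZVP//B3LYP-D3(BJ)/def2-SVP in the gas phase. The step ends with a reaction energy of 8.0 kcal/mol between the minima at the two ends of the path, in electronic energy at ωB97X-D/def2-TZVP//B3LYP-D3(BJ)/def2-SVP in the gas phase.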